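The forecaster could see the structures, the bonds that change, the level and the medium, and it could see no number from the calculation. The drawing is `c1ccc([N+:7](=[CH2:6])[O-:5])cc1.Fc1cc(F)cc([C:2]#[CH:4])c1>>Fc1cc(F)cc([C:2]2=[CH:4][CH2:6][N:7](c3ccccc3)[O:5]2)c1`. The step drawn here, read from left to right, is a 1,3-dipolar cycloaddition of a nitrone to an alkyne. Partner A is `[CH2:6]=[N+:7]([O-:5])c1ccccc1`, which bears O5, C6 and N7, and partner B is `[CH:4]#[C:2]c1cc(F)cc(F)c1`, which bears C2 and C4.

Read it as you would read any scheme. In partner A, C6 is a methylene end double-bonded to N7, and N7 carries a formal plus charge, a phenyl ring and O5, which carries the formal minus charge. In partner B, C4 is the end of the alkyne and bears its hydrogen, while C2 bears a benzene ring with two fluorines on it. Two bonds form, C6-C4 and O5-C2, and a ring of five atoms closes: O5, N7, C6, C4 and C2. C6-N7 drops to a single bond, and C4-C2 goes from a triple bond to a double bond. The difluorophenyl group ends up on C2, next to O5, and the phenyl ring stays on N7.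

The forecaster reasoned that the two fluorines would make their ring electron poor. That should lower the empty orbital of the alkyne and should help the filled orbital of partner A engage. The forecaster judged partner A compact and reactive. It expected a barrier below that of an unactivated alkyne and above that of a strongly activated one. For the lengths, the forecaster argued that C6-C4 would have the strongest orbital match and would reach a terminal carbon bearing only hydrogen. It expected that bond to be the shorter of the two at the transition state. It expected O5-C2 to stay longer because C2 bears the aryl group and is conjugated with it. The forecaster reasoned that the step would be strongly exothermic because two sigma bonds would form at the cost of two pi bonds. The forecaster concluded that the transition state would come early, with both new bonds still long.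

Now to the calculation, starting with the structure at the top of the path. It is a true saddle point, with a single imaginary frequency of 370i cm-1. The optimised structure has C6-C4 measuring 2.14 Å at the transition state, and the forecast of 2.20 Å for C6-C4 came out 0.06 Å too long, which counts as a hit. The carbon-oxygen contact comes next, with O5-C2 measuring 2.34 Å. The forecast of 2.35 Å for O5-C2 came out 0.01 Å too long, which counts as a hit. The closed ring has C6-C4 measuring 1.50 Å at the product end of the path and O5-C2 measuring 1.37 Å.

Lengths are only one way to follow a bond. In what comes next, the bond orders are of Wiberg's kind, in the IAO basis, at B3LYP-D3(BJ)/def2-SVP. The two new bonds show a C6-C4 bond order of 0.36 at the transition state and an O5-C2 bond order of 0.20. The bonds already present on the two partners show a C6-N7 bond order of 1.36, a C4-C2 bond order of 2.49 and an N7-O5 bond order of 1.26. How far have the new bonds come? C6-C4 stands at 35% of its change in bond order, and O5-C2 stands at 19% of its change in bond order. The two forming bonds have made 27% of their change in bond order on average. On the look of the saddle point, the blind forecast that the transition state would be early holds: the saddle point is early. The path runs in one stage, and along the path C6-C4 changes before O5-C2. Turning to the motion across the top, C6-C4 makes up 79% of the stretching of the two forming bonds in the imaginary mode, and O5-C2 makes up 21% of the stretching of the two forming bonds in the imaginary mode.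

Energy is the last question, and a chemist wants to know what each partner pays to reach that shape. Here, unless the sentence names something else, read every energy as electronic energy at ωB97M-V/def2-TZVP on geometries from B3LYP-D3(BJ)/def2-SVP in the gas phase and every barrier as measured from the separated molecules. The electronic distortion energy of partner B at B3LYP-D3(BJ)/def2-SVP in the gas phase, 7.4 kcal/mol, is smaller than that of partner A, 8.5 kcal/mol. The 8.5 kcal/mol of electronic energy to distort partner A, the 7.4 kcal/mol of electronic energy to distort partner B and the electronic interaction energy of -13.0 kcal/mol between them add up to the barrier of 2.9 kcal/mol in electronic energy above the separated molecules at B3LYP-D3(BJ)/def2-SVP in the gas phase. Across the whole step, the calculation gives a reaction energy that comes to -55.0 kcal/mol between the separate, relaxed molecules of the two sides, in electronic energy at ωB97M-V/def2-TZVP//B3LYP-D3(BJ)/def2-SVP in the gas phase. For the height of the climb, level after level on the same structures (the saddle point and the minima on both sides, from B3LYP-D3(BJ)/def2-SVP), the barrier in electronic energy above the separated molecules in the gas phase reads 2.9 kcal/mol at B3LYP-D3(BJ)/def2-SVP, 8.2 kcal/mol at M06-2X/6-311+G(d,p), 9.8 kcal/mol at M06-2X/def2-TZVP, 10.0 kcal/mol at ωB97X-D/def2-TZVP and 8.6 kcal/mol at ωB97M-V/def2-TZVP. The blind forecast of 14.0 kcal/mol for the barrier in electronic energy above the separated molecules at ωB97M-V/def2-TZVP//B3LYP-D3(BJ)/def2-SVP in the gas phase came out 5.4 kcal/mol too high.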